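`C[N:3]([C:2](CC#N)=[O:7])[SiH:1](C)C>>C/[N:3]=[C:2](\CC#N)[O:7][SiH:1](C)C`

`C[N:3]([C:2](C(F)F)=[O:7])[SiH:1](C)C>>C/[N:3]=[C:2](\C(F)F)[O:7][SiH:1](C)C`

The two reactions shown share their class: either one, taken from left to right as drawn, is a 1,3-shift of a silyl group from nitrogen to oxygen.

The single change between the two structures is the group on C2: a cyanomethyl group in the cyanomethyl member, a difluoromethyl group in the difluoromethyl member. The left-hand side of each reaction is an amide. Its nitrogen N3 bears a methyl group and a dimethylsilyl group, attached through Si1, and its carbonyl carbon C2 is double-bonded to O7. The right-hand side is an isomer of that amide, with the dimethylsilyl group on oxygen and a carbon-nitrogen double bond. In both reactions the right-hand side has the new Si1-O7 bond, which the left-hand side lacks, and the Si1-N3 bond is lost. N3-C2 rises to a double bond, and C2-O7 drops to a single bond. The varied group stands on C2 on both sides, directly on an atom whose bonds change. Its attached carbon lies two bonds from N3 and from O7, and three bonds from Si1. In the cyanomethyl member that carbon is a methylene carbon bearing the cyano group; in the difluoromethyl member it bears the two fluorine atoms and one hydrogen.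

What is compared throughout is the reaction energy at B3LYP-D3(BJ)/def2-SVP in the gas phase; which member has the lower, that is the more negative, reaction energy is said only for differences above 1.0 kcal/mol; the structures of reactants and products were optimised once, at B3LYP-D3(BJ)/def2-SVP, and their harmonic frequencies come from that level too; both reaction energies are defined alike: the difference between the reactant and the product, each at its lowest located minimum, with the left-hand side subtracted; in the zero-point-corrected energy each molecule's electronic energy is raised by the zero-point energy of its harmonic vibrations.

For the reaction energy in electronic energy the calculation returns 5.9 kcal/mol for the cyanomethyl member and 4.5 kcal/mol for the difluoromethyl member: a difference of 1.4 kcal/mol, and the difluoromethyl member lies lower.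

The cyanomethyl member has a reaction energy of 5.4 kcal/mol in the zero-point-corrected energy, the difluoromethyl member one of 4.0 kcal/mol: the difluoromethyl member is lower in reaction energy by 1.4 kcal/mol.

Subtracting the cyanomethyl member's reaction energy from the difluoromethyl member's gives the energy of a formal exchange: the difluoromethyl member's reaction forwards, the cyanomethyl member's backwards.

The shifts from electronic energy to the zero-point-corrected energy are -0.5 kcal/mol (the cyanomethyl member) and -0.5 kcal/mol (the difluoromethyl member): the difference stays at -1.4 kcal/mol, the same to the tenth.

The count for this class covers 216 pairs built from 160 reactions: this change of the kind of energy shifts a reaction energy by 0.4 kcal/mol and the difference within a pair by 0.2 kcal/mol, median sizes; in eight pairs out of ten the difference changes by at most 0.3 kcal/mol; 95 pairs can be ranked in electronic energy, and in the zero-point-corrected energy the ranking is unchanged in 87, reversed in none and lost, as too close, in 8; that count includes this pair.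

Looking ahead to the next pair of this class, the difference in electronic energy is kept as the estimate in the zero-point-corrected energy, with 0.3 kcal/mol either way covering eight cases out of ten; the ranking is kept in 87 of 95 ranked pairs; single reaction energies are shifted at least twice as much, 0.4 kcal/mol against 0.2 kcal/mol in the median; the counts compare one setting with the other and give no verdict on the harmonic treatment.

The rule holds exactly here: the difference is the same to the tenth at both settings; the difluoromethyl member stays the lower member, in electronic energy and in the zero-point-corrected energy.

How often such an estimate holds was counted on some computed cases of the class; for further cases it may hold less often.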